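`C[Si](C)(C)CC[CH2:1][c:3]1[n:9][o:6][c:7](=O)[o:5]1`

The reactant holds a five-membered ring. In that ring C3 is bonded to N9 and O5, N9 to O6, and C7 stands between O6 and O5 with a carbonyl oxygen of its own. Outside the ring, C3 carries a three-carbon chain through its methylene end C1, and a trimethylsilyl group sits at the other end of that chain.

The reaction as drawn is `C[Si](C)(C)CC[CH2:1][c:3]1[n:9][o:6][c:7](=O)[o:5]1>>C[Si](C)(C)CC[CH2:1][N:9]=[C:3]=[O:5].O=[C:7]=[O:6]`.

The step drawn here, read from left to right, is a loss of carbon dioxide from a dioxazolone to an isocyanate (the Lossen type).

C1-N9 forms. C1-C3, N9-O6 and C7-O5 break. O6 and C7 leave with the carbonyl oxygen as carbon dioxide, and N9, C3 and O5 stay with the chain as the isocyanate.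

From these structures the forecaster reasoned that N9-O6 was the weakest link in the ring. It reasoned that stretching this bond would leave N9 electron-deficient and pull the chain across. The forecaster expected N9-O6 and C7-O5 to lengthen with the carbon dioxide unit peeling away. C1 would swing from C3 onto N9 only on the far side of the transition state. The forecaster pictured a loosened ring at a central transition state with the migration barely begun. The remaining reorganisation would form a distinct second stage. The forecaster argued that the weak bond and the stable departing molecule would help the barrier. Two ring bonds would have to break before any relief from the migration, and that should hold the barrier up.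

Energies are given in electronic energy at B3LYP-D3(BJ)/def2-SVP in the gas phase, unless something else is named, and a barrier is counted from the minimum at the reactant end of the path. Bond orders are Wiberg bond orders in the IAO basis.

The eye goes to the ring bonds C7-O5 and N9-O6. At 26% of the stretch of the path in which the bonds change the electronic energy at B3LYP-D3(BJ)/def2-SVP in the gas phase is 33.9 kcal/mol above the minimum at the reactant end of the path, with C1-N9 at 2.30 Å (bond order 0.06), C1-C3 at 1.53 Å (0.92), N9-O6 at 1.76 Å (0.60), C7-O5 at 1.98 Å (0.35).

Where does the transition state lie? The transition state lies at 38% of the stretch of the path in which the bonds change. The blind forecast that the transition state would be central holds: judged by how far the bond changes have come, the transition state is central.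

How far has each ring bond come at the transition state? At the transition state, C1-N9 is less advanced than N9-O6, and at the transition state, C1-C3 is less advanced than C7-O5.

How high is the saddle point? The calculation finds a barrier in electronic energy above the minimum at the reactant end of the path at B3LYP-D3(BJ)/def2-SVP in the gas phase that comes to 38.2 kcal/mol. Beside it stands a barrier in electronic energy above the minimum at the reactant end of the path at ωB97M-V/def2-TZVP//B3LYP-D3(BJ)/def2-SVP in the gas phase that comes to 42.0 kcal/mol.

The blind forecast of 32.0 kcal/mol for the barrier in electronic energy above the minimum at the reactant end of the path at B3LYP-D3(BJ)/def2-SVP in the gas phase came out 6.2 kcal/mol too low.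

Do the bonds change together or one after the other? Along the path C7-O5 changes before C1-N9, and along the path N9-O6 changes before C1-C3.

Now the sequence of N9-O6 and C1-N9. The blind forecast that N9-O6 would change before C1-N9 along the path holds: along the path N9-O6 changes before C1-N9.

On the shape of the path, the forecast that the path would run in two stages does not hold: along the path the bonds change in one stage.

The atom to look at next is C1, with its bonds to N9 and C3. At 75% of the stretch of the path in which the bonds change the electronic energy at B3LYP-D3(BJ)/def2-SVP in the gas phase is 11.3 kcal/mol above the minimum at the reactant end of the path, with C1-N9 at 1.83 Å (bond order 0.61), C1-C3 at 1.87 Å (0.27), N9-O6 at 2.50 Å (0.01), C7-O5 at 2.51 Å (0.02).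

The point at 75% of that stretch is not the path's end: its energy stands 55.9 kcal/mol above the minimum at the product end of the path. The step comes with a -44.6 kcal/mol reaction energy in electronic energy between the minima at the two ends of the path at B3LYP-D3(BJ)/def2-SVP in the gas phase.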